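`COC(=O)[NH:5][CH2:2][CH3:4]`

C4-H2 is the bond to be made, C2-H2 and C4-C2 are the bonds to be broken, and C2-N5 is the bond that gains double-bond character in this reaction: `COC(=O)[NH:5][CH2:2][CH3:4]>>COC(=O)[NH+:5]=[CH-:2].[CH4:4]`. This step is classed by the bonds that change in it: a carbon-hydrogen bond forms, a carbon-carbon bond breaks, a carbon-hydrogen bond breaks and a carbon-nitrogen single bond becomes a double bond; the other members are steps that start from one molecule, taken from two public data sets and computed anew, that share this pattern. Membership goes by the changing bonds and by which of them share an atom, not by what else the molecule bears; the largest member has 10 non-hydrogen atoms. The starting molecule is a carbamate, `[CH3:4][CH2:2][NH:5]C(=O)OC`: its carbonyl carbon bears a methoxy group on one side and N5 on the other, and N5 bears one hydrogen and an ethyl group. In that ethyl group, C2 is the methylene carbon, joined to N5, to C4 and to two hydrogens, one of them H2. C4 is the methyl carbon at the end of the chain, with three hydrogens of its own. C2-H2 breaks, C4-C2 breaks and C4-H2 forms, and this gives methane, `[CH4:4]`, as a separate molecule. At the saddle point C2, C4 and H2 form a three-membered ring, with N5 outside it. The other product is `[CH-:2]=[NH+:5]C(=O)OC`, in which C2-N5 rises to a double bond. C2 now bears one hydrogen and a formal negative charge, and N5 bears a formal positive charge. Measured from the minimum at the reactant end of the path, the two barriers share one level, B3LYP-D3(BJ)/def2-SVP in the gas phase, which also gave geometries and harmonic frequencies; in this class one molecule passes through the saddle point. Zero-point energy is what a molecule's vibrations keep at absolute zero; a barrier takes in its change from starting point to saddle point. A correction of -4.7 kcal/mol leads from this step's barrier of 82.4 kcal/mol in electronic energy to 77.7 kcal/mol with zero-point energy. Four in five of 89 counted steps of the class show a correction from -5.6 kcal/mol to -4.2 kcal/mol, median -5.0 kcal/mol; this step's correction lies inside that range. An estimate for a further step of the class: its electronic barrier with 5.0 kcal/mol taken off, give or take 0.8 kcal/mol; at least four counted steps in five bear that out. On this step the rule predicts 77.4 kcal/mol, the calculation finds 77.7 kcal/mol, 0.3 kcal/mol away, inside the margin.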